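`C[C@@H]1[C@@H](C(=O)N(C)C)[C@@:8]2(C)[N:5]=[N:3][C@@H:1]1[N:2]=[N:4]2`

C8 carries a methyl group and C1 carries a hydrogen. Of the two saturated ring carbons between these bridgeheads, the one joined to C8 bears the dimethylamide group and the one joined to C1 bears a methyl group. Two azo bridges span C1 and C8: N3=N5 and N2=N4. As drawn, the reaction is `C[C@@H]1[C@@H](C(=O)N(C)C)[C@@:8]2(C)[N:5]=[N:3][C@@H:1]1[N:2]=[N:4]2>>C[C@@H]1[C@@H](C(=O)N(C)C)[C:8](C)=[N:5][N:3]=[CH:1]1.[N:2]#[N:4]`. As drawn, from left to right, this step is a retro-Diels-Alder loss of dinitrogen from the bicyclic adduct of an azine and an alkene. C8-N4 and N2-C1 break, and the bridge that holds N2 and N4 leaves as dinitrogen, with N2-N4 rising to a triple bond. In the remaining six-membered ring, C8-N5 and C1-N3 each rise to a double bond, while N3-N5 drops to a single bond.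

The forecaster reasoned that cages of this kind shed dinitrogen readily, so the barrier should be easy to cross. The forecaster expected a strongly downhill step, and the transition state should then sit early. The forecaster argued that the more substituted C8 would stabilise partial radical or cationic character better than C1. It expected C8-N4 to stretch earlier than N2-C1, in a concerted but somewhat asynchronous cleavage. The path should have no intermediate and should run in a single stage through one transition state.

Throughout, energies are given in electronic energy at B3LYP-D3(BJ)/def2-SVP in the gas phase, unless something else is named, and a barrier is counted from the minimum at the reactant end of the path. In addition, the bond orders are of Wiberg's kind, in the IAO basis.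

Where on the way does the transition state lie? The transition state lies at 30% of the stretch of the path in which the bonds change. The bonds to watch are C8-N4 and N2-C1: 30% into the stretch of the path in which the bonds change, the electronic energy at B3LYP-D3(BJ)/def2-SVP in the gas phase stands at 9.6 kcal/mol above the minimum at the reactant end of the path; C8-N4 is 1.85 Å long (bond order 0.54), N2-C1 is 1.78 Å long (0.59). The climb to the saddle point amounts to a barrier of 12.5 kcal/mol in electronic energy above the minimum at the reactant end of the path at ωB97M-V/def2-TZVP//B3LYP-D3(BJ)/def2-SVP in the gas phase. The path itself shows a barrier of 9.6 kcal/mol in electronic energy above the minimum at the reactant end of the path at B3LYP-D3(BJ)/def2-SVP in the gas phase. For the height of the climb, the blind forecast of 15.0 kcal/mol for the barrier in electronic energy above the minimum at the reactant end of the path at B3LYP-D3(BJ)/def2-SVP in the gas phase was 5.4 kcal/mol too high. Concerning the place of the saddle point, the blind forecast that the transition state would be early does not hold: the two breaking bonds have made 42% of their change in bond order at the transition state, on average: by that measure (under 40% early, over 60% late) it is central; where it lies on the way, in per cent of the stretch, is another measure.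

Do C8-N4 and N2-C1 change together or one after the other? The blind forecast that C8-N4 would change before N2-C1 along the path stays open: the calculation does not settle it. C8-N4 and N2-C1 are about equally far along at the transition state. C8-N4 is half changed at 34% of the stretch of the path in which the bonds change, and N2-C1 is half changed at 36% of that stretch. The blind forecast that the path would run in one stage holds: the path has a single stage.

Then, with the eye on C8-N4 and N2-C1 once again, 77% into the stretch of the path in which the bonds change, the electronic energy at B3LYP-D3(BJ)/def2-SVP in the gas phase stands at 11.4 kcal/mol below the minimum at the reactant end of the path; C8-N4 is 2.28 Å long (bond order 0.10), N2-C1 is 2.27 Å long (0.11). The point at 77% of that stretch is not the path's end: its energy stands 26.3 kcal/mol above the minimum at the product end of the path. The calculation gives a -37.7 kcal/mol reaction energy in electronic energy between the minima at the two ends of the path at B3LYP-D3(BJ)/def2-SVP in the gas phase.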